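`O=[C:9]1[CH:3]=[C:1](C(F)(F)F)[C@@H:6]1Cl>>O=[C:9]=[CH:3]/[C:1](C(F)(F)F)=[CH:6]/Cl`

`C[Si](C)(C)[C@@H:6]1[C:9](=O)[CH:3]=[C:1]1C(F)(F)F>>C[Si](C)(C)/[CH:6]=[C:1](\C(F)(F)F)[CH:3]=[C:9]=O`

The pair shown is made of two reactions of a single class: from left to right as drawn, an electrocyclic ring opening of a cyclobutenone to a vinylketene each time.

The chloro member and the trimethylsilyl member share one skeleton on the left-hand side: a four-membered carbon ring that holds a ketone carbonyl and one carbon-carbon double bond, with a trifluoromethyl group on that double bond. Round the ring, the carbonyl carbon C9 is bonded to C3 and to C6, C3 is double-bonded to C1, and C1, the carrier of the trifluoromethyl group, is bonded to C6. The right-hand side of each reaction is an open chain. C9-C6 breaks, and with it the ring is gone. C9-C3 rises to a double bond, so that C9 carries two double bonds, one to oxygen and one to C3, the ketene unit of the product. C1-C6 also rises to a double bond, and C3-C1 drops to a single bond. The one group that is changed stands on C6: a chlorine atom in the chloro member, a trimethylsilyl group, attached through silicon, in the trimethylsilyl member. On the left-hand side it stands on an atom of the bond that breaks, next to C1 and C9. On the right-hand side it stands on the same atom, now the chain end, next to C1.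

One definition serves both members: right-hand side less left-hand side, taken between the reactant and the product, each at its lowest located minimum; structures are not part of the comparison: reactants and products are the gas-phase ones in both media; the level B3LYP-D3(BJ)/def2-SVP and electronic energy are common to the four reaction energies; a difference of 1.0 kcal/mol or less is too close to call; above that, the lower reaction energy is the more negative or less positive one.

The chloro member's reaction energy in the gas phase amounts to -5.3 kcal/mol, the trimethylsilyl member's to -3.6 kcal/mol; the difference comes to 1.7 kcal/mol, and the lower value belongs to the chloro member.

For the reaction energy in a conductor-like polarizable continuum model of toluene the calculation returns -4.4 kcal/mol for the chloro member and -2.9 kcal/mol for the trimethylsilyl member: a difference of 1.5 kcal/mol, and the chloro member lies lower.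

The trimethylsilyl member's reaction energy less the chloro member's equals the energy of an exchange on paper, in which the trimethylsilyl member's reaction runs forwards and the chloro member's backwards.

Putting the conductor-like model of toluene in place of the gas phase shifts the chloro member's reaction energy by +0.9 kcal/mol and the trimethylsilyl member's by +0.7 kcal/mol; the difference reads +1.7 kcal/mol in the gas phase and +1.5 kcal/mol in the conductor-like model of toluene and so changes by 0.2 kcal/mol.

In this class, where 275 pairs of 256 reactions are counted, the median sizes are 1.0 kcal/mol for the shift of a reaction energy and 0.3 kcal/mol for the change of a difference; in eight pairs out of ten the change stays at 0.5 kcal/mol or less; a lower member can be named in the gas phase in 198 pairs: in the conductor-like model of toluene the same member is lower in 188, the other in none, and the call is too close in 10; this pair was itself counted.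

On a further pair from this class, take the difference in the conductor-like model of toluene to be its value in the gas phase: within 0.5 kcal/mol of that value eight times out of ten; the ranking is kept in 188 of 198 ranked pairs; the 0.3 kcal/mol of a difference compares with 1.0 kcal/mol for a reaction energy on its own: at least double; the counts compare one setting with the other and give no verdict on the continuum model.

Carried over unchanged, this pair's difference would be off by 0.2 kcal/mol, within the 0.5 kcal/mol allowed; the ranking is the same both times: the chloro member lies lower in the gas phase and in the conductor-like model of toluene.

How often such an estimate holds was counted on some computed cases of the class; for further cases it may hold less often.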